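I start from the reactant, `Clc1ccc([C:8](=[CH2:7])/[CH:3]=[CH:4]\[CH3:1])cc1`. C8 carries the chlorophenyl ring and the terminal methylene C7. C8 is also bonded to C3, C3 is double-bonded to C4, and C4 holds the methyl carbon C1. H1 is one of the hydrogens on C1. The double bond between C3 and C4 is drawn cis, and that puts C1 and C8 on the same side of it.

Now the product, `Clc1ccc(/[C:8]([CH3:7])=[CH:3]/[CH:4]=[CH2:1])cc1`. The former H1 is on C7. C7 is a methyl group now. C1 is a terminal methylene. I go through the bonds one by one. H1-C1 breaks. H1-C7 forms. C1-C4 rises to a double bond. C4-C3 drops to a single bond. C3-C8 rises to a double bond. C8-C7 drops to a single bond. One hydrogen goes from one end of the carbon chain to the other, and both double bonds move over by one position. The chlorophenyl ring stays on C8 and takes no part in the bond changes as drawn.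

The saddle point and both minima were optimised at B3LYP-D3(BJ)/def2-SVP. The other levels are single points on those structures. What do I want to know? How high is the barrier? What does each of the other levels do to it?

I fix the convention: energies are given in electronic energy at B3LYP-D3(BJ)/def2-SVP in the gas phase, unless something else is named, and a barrier is counted from the reactant at its lowest located minimum.

The shifts come before the barriers. I take the second basis set with the same functional: set against B3LYP-D3(BJ)/def2-SVP, B3LYP-D3(BJ)/def2-TZVP//B3LYP-D3(BJ)/def2-SVP raises the barrier, counted from the reactant at its lowest located minimum, by 1.4 kcal/mol, both in electronic energy in the gas phase. Next the remaining level: set against B3LYP-D3(BJ)/def2-SVP, ωB97X-D/6-311+G(d,p)//B3LYP-D3(BJ)/def2-SVP raises the barrier, counted from the reactant at its lowest located minimum, by 3.9 kcal/mol, both in electronic energy in the gas phase.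

Now the barriers themselves, in that order of levels: keeping the structures of the saddle point and of the minima on both sides as B3LYP-D3(BJ)/def2-SVP gave them, the barrier in electronic energy above the reactant at its lowest located minimum in the gas phase is 32.4 kcal/mol at B3LYP-D3(BJ)/def2-SVP, 33.9 kcal/mol at B3LYP-D3(BJ)/def2-TZVP and 36.3 kcal/mol at ωB97X-D/6-311+G(d,p).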